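Take the two molecules as drawn, and look at which groups sit on the reacting atoms: `CC(C)/[C:7](C)=[S+:2]/[O-:3].C[C:6]#[C:8]Br>>CC(C)[C@@:7]1(C)[S:2][O:3][C:8](Br)=[C:6]1C`. The step drawn here, read from left to right, is a 1,3-dipolar cycloaddition of a sulfine (a thiocarbonyl oxide) to an alkyne.

Start on the left, with `C/[C:7](=[S+:2]\[O-:3])C(C)C`. What does C7 carry? A methyl group, an isopropyl group and a double bond to S2. S2 holds the formal positive charge and is joined to O3, which holds the formal negative charge. The reacting unit of this molecule is therefore the chain C7, S2, O3, with a carbon at one end, an oxygen at the other and sulfur in the middle.

Now the partner, `C[C:6]#[C:8]Br`. Its reacting atoms are the two alkyne carbons, C6 and C8, joined by a triple bond. C6 carries a methyl group and C8 carries a bromine atom.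

Which bonds change? Each end of the chain is bonded to one alkyne carbon in the product. C7-C6 forms, a new carbon-carbon bond, at the carbon with the methyl group. O3-C8 forms, a new carbon-oxygen bond, at the carbon with the bromine atom. Two bonds form in all. And the old bonds, as drawn? C7-S2 drops to a single bond, and C6-C8 drops to a double bond. S2-O3 is drawn as a single bond on both sides of the arrow. At the transition state the reacting atoms form a ring of five atoms.

What is new in `C[C:6]1=[C:8](Br)[O:3][S:2][C@:7]1(C)C(C)C`? A closed ring with S2 and O3 side by side and no formal charges. C7 now bears its methyl group, its isopropyl group, S2 and C6, and C8 bears the bromine atom and O3.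

Counted from the separated molecules; in this class two molecules meet at the saddle point; all at B3LYP-D3(BJ)/def2-SVP in the gas phase, the geometries and harmonic frequencies too. Added here is the change in zero-point energy, the energy that a molecule's vibrations keep even at absolute zero. A correction of +1.1 kcal/mol leads from 17.6 kcal/mol in electronic energy to 18.7 kcal/mol with zero-point energy. 615 reactions counted for the class: a median correction of +1.0 kcal/mol, four in five between +0.7 kcal/mol and +1.3 kcal/mol. What to try on a further reaction of the class: add 1.0 kcal/mol, allow a margin of 0.3 kcal/mol; at least four cases in five stayed inside that. This reaction's own sum, 18.6 kcal/mol, misses the computed 18.7 kcal/mol by 0.1 kcal/mol: inside the margin.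

How often such an estimate holds was counted on some computed cases of the class; for further cases it may hold less often.

The def2-SVP basis is too small for the bonds of oxidised sulfur. With the geometries unchanged, a better level, ωB97M-V/def2-TZVP, gives this step an electronic barrier of 27.3 kcal/mol.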